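Groups at the reacting atoms, straight from the drawing: `FC(F)(F)c1ccc([N:9]=[N+:5]=[N-:1])cc1.C[C:7]#[CH:6]>>C[c:7]1[n:9](-c2ccc(C(F)(F)F)cc2)[n:5][n:1][cH:6]1`. As drawn, from left to right, this step is a 1,3-dipolar cycloaddition of an azide to an alkyne. The azide `[N-:1]=[N+:5]=[N:9]c1ccc(C(F)(F)F)cc1` is a chain of three nitrogens, N9, N5 and N1, attached to a benzene ring through N9. The trifluoromethyl group stands on the ring carbon opposite that attachment. N5 carries the formal positive charge, N1 the formal negative charge, and N1 is the terminal atom of the chain. The other molecule, propyne `[CH:6]#[C:7]C`, has two different alkyne ends: C7 bears the methyl group and C6 bears a hydrogen. Two bonds form. N9-C7 joins the aryl-bearing nitrogen to the methyl-bearing carbon, and N1-C6 joins the terminal nitrogen to the carbon with the hydrogen. At the saddle point, N9, N5, N1, C6 and C7 form a ring of five atoms. N9-N5 drops to a single bond. C7-C6, drawn triple in the alkyne, becomes a bond of the new ring. What is new in `C[c:7]1[cH:6][n:1][n:5][n:9]1-c1ccc(C(F)(F)F)cc1` is the triazole ring: N9 now bears the aryl group and stands next to C7 with its methyl group, C6 bears its hydrogen, and N5 and N1 are ring nitrogens with no substituent. The formal charges of the azide are gone. The two barriers told here count from the separated molecules; in this class two molecules meet at the saddle point; all at B3LYP-D3(BJ)/def2-SVP in the gas phase, the geometries and harmonic frequencies too. At absolute zero the vibrations still hold energy, the zero-point energy; its change up to the saddle point corrects the electronic barrier. A correction of +0.9 kcal/mol leads from this step's barrier of 14.0 kcal/mol in electronic energy to 14.9 kcal/mol with zero-point energy. Among 177 steps of this class the correction runs from +0.5 kcal/mol to +0.9 kcal/mol in four cases of five, with +0.7 kcal/mol as its median; the step told here lies at the upper end of that range. Adding 0.7 kcal/mol to the electronic barrier of each of these steps gave the one with zero-point energy to within 0.2 kcal/mol in at least four cases in five: the margin to keep. 14.0 kcal/mol plus 0.7 kcal/mol makes 14.7 kcal/mol; computed: 14.9 kcal/mol; the gap, 0.2 kcal/mol, lies inside the margin.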